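`N#C[C:7]#[N+:3][O-:2].CO/[CH:4]=[CH:5]\C`

Two bonds have to be made, C7-C5 and O2-C4, and a ring of five atoms closes through C4, C5, C7, N3 and O2. C5-C4 drops to a single bond, and C7-N3 goes from the triple bond of the drawing to a double bond. The methoxy member is written `N#C[C:7]#[N+:3][O-:2].CO/[CH:4]=[CH:5]\C>>CO[C@H:4]1[O:2][N:3]=[C:7](C#N)[C@H:5]1C`, and the cyano member `N#C[C:7]#[N+:3][O-:2].C/[CH:5]=[CH:4]\C#N>>C[C@@H:5]1[C:7](C#N)=[N:3][O:2][C@@H:4]1C#N`. Both share the partner `N#C[C:7]#[N+:3][O-:2]`, whose C7 carries a cyano group of its own. They differ in one group on the alkene: C5 bears a methyl group in both, and C4 bears a methoxy group in `C/[CH:5]=[CH:4]\OC` and a cyano group in `C/[CH:5]=[CH:4]\C#N`. The change sits directly on a reacting atom: C4 takes up the bond to O2, and C5, its neighbour, takes up the bond to C7. In the ring as drawn, O2 is bonded to C4 and N3, N3 is doubly bonded to C7, C4 keeps the varied group, and C5 keeps the methyl group.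

What does the exchange of one group for the other do to the barrier? Does the bond at C4 respond, the bond at its neighbour C5, or both? How evenly do the two new bonds grow, and where does the step end? The level is ωB97M-V/def2-TZVP//B3LYP-D3(BJ)/def2-SVP in the gas phase and the energies are given in electronic energy, unless something else is named; a barrier is counted from the separated molecules. In the calculation, from the cyano member to the methoxy member the barrier in electronic energy above the separated molecules at ωB97M-V/def2-TZVP//B3LYP-D3(BJ)/def2-SVP in the gas phase goes down by 7.0 kcal/mol, from 15.7 kcal/mol to 8.7 kcal/mol.

Now to the two transition states. The bond orders are of Wiberg's kind, in the IAO basis, at B3LYP-D3(BJ)/def2-SVP. How far has O2-C4 come in each member? The share of its change in bond order that O2-C4 has made at the transition state of the methoxy member, 14%, is smaller than that at the transition state of the cyano member, 21%. C5, the neighbour of C4, carries the other new bond, and the same question goes to C7-C5. The share of its change in bond order that C7-C5 has made at the transition state of the cyano member, 33%, is larger than that at the transition state of the methoxy member, 26%. Over both bonds, the mean share of their change in bond order that the two forming bonds have made at the transition state of the methoxy member, 20%, is smaller than that at the transition state of the cyano member, 27%. On the path, the transition state is early in both members. How even is the change across the two bonds? The synchronicity at the transition state of the cyano member, 0.78, is larger than that at the transition state of the methoxy member, 0.69.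

The step ends in `CO[C@H]1ON=C(C#N)[C@H]1C` for the methoxy member and in `C[C@@H]1C(C#N)=NO[C@@H]1C#N` for the cyano member. At that end, the reaction energy in electronic energy between the separate, relaxed molecules of the two sides at ωB97M-V/def2-TZVP//B3LYP-D3(BJ)/def2-SVP in the gas phase for the methoxy member, -58.6 kcal/mol, is lower than that for the cyano member, -43.4 kcal/mol. The geometry optimisations carry barriers of their own: the barrier in electronic energy above the separated molecules at B3LYP-D3(BJ)/def2-SVP in the gas phase for the methoxy member, 4.2 kcal/mol, is lower than that for the cyano member, 11.8 kcal/mol.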